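What changes in this step, atom by atom, and what can I carry from it to a further step?

Start with the drawing: `CO[C:4]1=[CH:9][C@H:8]2[O:6][C:5](=O)[C@@H:7]1[C:11](OC)=[C:1]2C>>CO[c:4]1[cH:9][cH:8][c:1](C)[c:11](OC)[cH:7]1.O=[C:5]=[O:6]`

The step drawn here, read from left to right, is a retro-Diels-Alder loss of carbon dioxide from the bicyclic adduct of a 2-pyrone and an alkyne.

In the reactant, `CO[C:4]1=[CH:9][C@H:8]2[O:6][C:5](=O)[C@@H:7]1[C:11](OC)=[C:1]2C`, the reacting atoms of the drawn step are C7, C5, C8 and O6. C7 and C8 are the bridgeheads, and each carries one hydrogen. C5 carries a carbonyl oxygen, and O6 is the second oxygen of the same ester group. A methoxy group stands on C4 and another on C11, the two ring carbons bonded to C7, and a methyl group stands on C1, a ring carbon bonded to C8. Three bridges link C7 and C8: C4 and C9 in one, C11 and C1 in another, C5 and O6 in the third. C4-C9 and C11-C1 are drawn double.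

Two bonds break: C7-C5 and C8-O6. No bond forms between atoms that were apart in the reactant. C5 and O6 leave with the carbonyl oxygen as the second product, `O=[C:5]=[O:6]`. O6-C5 rises to a double bond. The carbons of the two carbon bridges, with C7 and C8, make up the six-membered ring of the first product, `CO[c:4]1[cH:9][cH:8][c:1](C)[c:11](OC)[cH:7]1`, a benzene ring. C7-C4, C7-C11, C9-C8 and C8-C1, drawn single in the reactant, gain double-bond character. C4-C9 and C11-C1 become ring bonds of the benzene.

Throughout this class one molecule becomes two; the two reaction energies told here are taken between the separate, relaxed molecules of the two sides, as the product side's energy less the reactant side's; the level is B3LYP-D3(BJ)/def2-SVP in the gas phase, for geometries and harmonic frequencies too; each species counts as an ideal gas at 1 atm, 298.15 K. The electronic reaction energy of this step, -46.6 kcal/mol, becomes -59.8 kcal/mol in free energy: the correction amounts to -13.2 kcal/mol. By itself the entropy term is -11.8 kcal/mol: each of the two products has translation and rotation of its own, where the one reactant had a single share; the rest of the correction, -1.4 kcal/mol, is zero-point energy and thermal enthalpy. Taking every class together, over 8,144 computed steps in which one molecule becomes two, none larger than 24 non-hydrogen atoms, the corrections centre on a median of -15.1 kcal/mol, with four in five between -17.1 kcal/mol and -13.3 kcal/mol; where no class is known, take 15.1 kcal/mol off the electronic reaction energy and keep a margin of 2.0 kcal/mol. The margin is too narrow for some kinds of splitting, though, which take off about 18 kcal/mol. Within the class, over 367 counted steps, the correction has its median at -13.5 kcal/mol; -14.4 kcal/mol to -12.9 kcal/mol holds four of five; this step lies inside that range. On a further step of the class the estimate of the reaction energy in free energy is its electronic reaction energy less 13.5 kcal/mol, give or take 0.9 kcal/mol (how far that range reaches from its median); such a margin covers the correction alone and says nothing of how accurate either reaction energy is. For this step the coarser estimate is -61.7 kcal/mol, the computed value -59.8 kcal/mol: 1.9 kcal/mol away, inside the coarser rule's margin of 2.0 kcal/mol. The class's rule, worked likewise: -46.6 kcal/mol less 13.5 kcal/mol gives -60.1 kcal/mol, 0.3 kcal/mol from the computed -59.8 kcal/mol, inside the class's margin of 0.9 kcal/mol; of the two the class's rule lands nearer.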